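One reactant is `FC(F)(F)[C:5]#[N+:6][O-:4]`: a chain of three atoms, O4, N6 and C5, with a formal negative charge on oxygen, a formal positive charge on nitrogen and the trifluoromethyl group on C5. The other reactant is `COC(=O)[C:2](F)=[CH2:8]`, in which a double bond joins C2 and C8. C2 bears a fluorine atom and the methyl ester group, whereas C8 is a bare methylene end. Each end of the chain can reach each end of the double bond, so two different five-membered rings can close.

The path named substituted carbon at oxygen is `FC(F)(F)[C:5]#[N+:6][O-:4].COC(=O)[C:2](F)=[CH2:8]>>COC(=O)[C@:2]1(F)[O:4][N:6]=[C:5](C(F)(F)F)[CH2:8]1`. Its new bonds are C5-C8 and O4-C2, and its product is `COC(=O)[C@@:2]1(F)[CH2:8][C:5](C(F)(F)F)=[N:6][O:4]1`. The path named substituted carbon at carbon has C5-C2 and O4-C8 as its new bonds, and its product is `COC(=O)[C@:2]1(F)[CH2:8][O:4][N:6]=[C:5]1C(F)(F)F`. On both paths the drawn triple bond C5-N6 becomes a double bond, and the double bond between C2 and C8 becomes a single bond.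

From these structures the forecaster reasoned that C5, with its trifluoromethyl group, would meet the fluorine and the ester group on approaching C2. It reasoned that a bond from the small O4 to C2 would avoid this, with C5 going to the open C8. The forecaster mistakenly argued that the ester group should polarise the alkene and leave C8 the more nucleophilic site, whereas the ester, as a π acceptor, makes C8 more electrophilic. It reasoned that the trifluoromethyl group should sharpen the electrophilic character of C5 toward the supposedly nucleophilic C8. The forecaster argued that the fluorine should make C2 the better partner for O4. The forecaster expected that the substituted carbon at oxygen path would have the lower barrier. It also guessed a definite gap between the two barriers.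

What follows is electronic energy at ωB97M-V/def2-TZVP on geometries from B3LYP-D3(BJ)/def2-SVP in the gas phase wherever nothing else is named, with each barrier counted from the separated molecules. The blind forecast that the substituted carbon at oxygen path would have the lower barrier holds: the barrier in electronic energy above the separated molecules at ωB97M-V/def2-TZVP//B3LYP-D3(BJ)/def2-SVP in the gas phase on the substituted carbon at oxygen path, 10.3 kcal/mol, is lower than that on the substituted carbon at carbon path, 13.8 kcal/mol. For the separation of the two barriers, the blind forecast of 3.0 kcal/mol for the gap by which the substituted carbon at oxygen path would lie below the other, both barriers taken in electronic energy above the separated molecules at ωB97M-V/def2-TZVP//B3LYP-D3(BJ)/def2-SVP in the gas phase, came out 0.5 kcal/mol too small, which counts as a hit.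

How far have the new bonds come at each saddle point? By bond order is meant the Wiberg bond order in the IAO basis, by charge the IAO charge, at B3LYP-D3(BJ)/def2-SVP. On both paths the reacting atoms form a ring of five atoms at the transition state, with the ester carbonyl group s-cis to the reacting double bond beside it. The transition state is early in both paths. C5-C8 has made 30% of its change in bond order at the transition state of the substituted carbon at oxygen path, and O4-C2 has made 15% of its change in bond order. The rival saddle point carries the other pair of new bonds: C5-C2 has made 30% of its change in bond order at the transition state of the substituted carbon at carbon path, while O4-C8 has made 28% of its change in bond order.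

With both transition states described, the comparison of the paths comes next. The substituted carbon at oxygen path is favoured over the substituted carbon at carbon path, of the paths computed. In numbers, the barrier in electronic energy above the separated molecules at ωB97M-V/def2-TZVP//B3LYP-D3(BJ)/def2-SVP in the gas phase of the substituted carbon at carbon path lies 3.5 kcal/mol above that of the substituted carbon at oxygen path.

What sets the two saddle points apart? For the pair of new bonds, at the transition state of the substituted carbon at oxygen path, O4-C2 is less advanced than C5-C8. Turning to the atoms of the chain, the charge on C5 at the transition state of the substituted carbon at oxygen path, -0.04 e, and that at the transition state of the substituted carbon at carbon path, -0.05 e, are about the same. At the oxygen terminus, the charge on O4 at the transition state of the substituted carbon at oxygen path, -0.28 e, is more negative than that at the transition state of the substituted carbon at carbon path, -0.25 e.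

The two rings drawn as products carry the same groups at different positions: in one C2 is bonded to O4, in the other to C5. Between these two products, the reaction energy in electronic energy between the separate, relaxed molecules of the two sides at ωB97M-V/def2-TZVP//B3LYP-D3(BJ)/def2-SVP in the gas phase on the substituted carbon at carbon path, -51.0 kcal/mol, is higher than that on the substituted carbon at oxygen path, -60.1 kcal/mol. Finally, the barrier in electronic energy above the separated molecules at B3LYP-D3(BJ)/def2-SVP in the gas phase on the substituted carbon at carbon path, 9.0 kcal/mol, is higher than that on the substituted carbon at oxygen path, 4.9 kcal/mol.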